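`C/[CH:3]=[CH:8]/Cl.N#Cc1cccc([C:2](=[O:7])[O:10][OH:9])c1>>C[C@@H:3]1[C@@H:8](Cl)[O:9]1.N#Cc1cccc([C:2]([OH:7])=[O:10])c1`

`C/[CH:3]=[CH:8]/Cl.Clc1ccc([C:2](=[O:7])[O:10][OH:9])cc1>>C[C@H:3]1[C@H:8](Cl)[O:9]1.Clc1ccc([C:2]([OH:7])=[O:10])cc1`

As drawn, from left to right, either reaction is an epoxidation of an alkene by a peracid (the Prilezhaev reaction).

One change between the two: the aryl group on C2 of the peracid, 3-cyanophenyl in one member and 4-chlorophenyl in the other. In the 3-cyanophenyl member the cyano group is meta to the ring carbon holding C2; in the 4-chlorophenyl member the chlorine is para to that ring carbon. Note for later: the aryl group sits directly on C2. C2 neither gains nor loses a bonded partner, but it is next to O7 and O10, and both of those are reacting atoms. The cyano group and the ring chlorine are further off.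

Everything else is identical. Alkene: C3 carries a methyl group, C8 carries a chlorine, and C3-C8 is the double bond. Peracid: C2 is double-bonded to O7 and single-bonded to O10, O10 is bonded to O9, and H9 sits on O9.

Bond changes, same for both: C3-O9 and C8-O9 form, O9-O10 breaks, O9-H9 breaks and H9-O7 forms. C3-C8 drops to a single bond, C2-O10 rises to a double bond, and C2-O7 drops to a single bond.

Products: an epoxide, a three-membered ring of two carbons and one oxygen, with a methyl group on one ring carbon and a chlorine on the other. Alongside it, the carboxylic acid of each member's aryl group, where O7 carries the former H9 and O10 is the carbonyl oxygen.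

Each structure is the one optimised at B3LYP-D3(BJ)/def2-SVP, whatever the level of its energy; a barrier means, for both members, the height above the separated molecules; a gap is called only where it is larger than 1.0 kcal/mol; electronic energy and the gas phase apply to every barrier here.

The 3-cyanophenyl member's barrier stands at 11.5 kcal/mol and the 4-chlorophenyl member's at 12.9 kcal/mol at B3LYP-D3(BJ)/def2-SVP; between the two lies a gap of 1.4 kcal/mol, the 3-cyanophenyl member being the lower.

For the 3-cyanophenyl member the barrier at ωB97M-V/def2-TZVP is 23.1 kcal/mol, for the 4-chlorophenyl member it is 24.5 kcal/mol: the two lie 1.4 kcal/mol apart, and the 3-cyanophenyl member has the lower barrier.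

Between B3LYP-D3(BJ)/def2-SVP and ωB97M-V/def2-TZVP the two barriers move by +11.6 kcal/mol (the 3-cyanophenyl member) and +11.6 kcal/mol (the 4-chlorophenyl member): taken as the 4-chlorophenyl member's barrier less the 3-cyanophenyl member's, the gap is +1.4 kcal/mol before the change and after, the same to the tenth.

With 474 pairs of 397 reactions of this class counted, a barrier's move has a median size of 11.5 kcal/mol, a gap's move one of 0.7 kcal/mol, and eight of ten gaps move by no more than 1.3 kcal/mol; of the 354 pairs with a called gap at B3LYP-D3(BJ)/def2-SVP the order is the same at ωB97M-V/def2-TZVP for 334, the other way round for 2 and too close to call for 18; this pair is one of those counted.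

When a further pair of the class is taken up, what the gap is at B3LYP-D3(BJ)/def2-SVP serves as the estimate at ωB97M-V/def2-TZVP, and eight of ten stay within 1.3 kcal/mol of that; against a gap's 0.7 kcal/mol, a barrier's own median move is 11.5 kcal/mol: twice as much or more; these numbers leave aside how near either level comes to the truth.

The gap of this pair moves by 0.0 kcal/mol, which lies within the 1.3 kcal/mol that covers eight cases of ten; the pair's order holds: the 3-cyanophenyl member has the lower barrier at B3LYP-D3(BJ)/def2-SVP and at ωB97M-V/def2-TZVP.

How often such an estimate holds was counted on some computed cases of the class; for further cases it may hold less often.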